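`C[C:4]1=[C:2](C=O)[C@H:11]2[C:10](=O)[O:9][C@@H:8]1[C:5](C(F)(F)F)=[CH:3]2`

The bonds that have to be made and broken centre on C11-C10 and C8-O9, in the reaction `C[C:4]1=[C:2](C=O)[C@H:11]2[C:10](=O)[O:9][C@@H:8]1[C:5](C(F)(F)F)=[CH:3]2>>O=[C:10]=[O:9].C[c:4]1[cH:8][c:5](C(F)(F)F)[cH:3][cH:11][c:2]1C=O`. As drawn, from left to right, this step is a retro-Diels-Alder loss of carbon dioxide from the bicyclic adduct of a 2-pyrone and an alkyne.

What is the reactant? It is a bicyclic lactone with C11 and C8 as its bridgeheads, each carrying one hydrogen. Three bridges of two atoms join them: C2 and C4, linked by a double bond; C3 and C5, linked by a double bond; and the lactone unit, in which the carbonyl carbon C10 is bound to C11 and the ring oxygen O9 is bound to C8.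

What sits on the two alkene bridges? C2 carries the formyl group and C4 the methyl group; C5 carries the trifluoromethyl group and C3 a hydrogen. C2 and C3 are the neighbours of C11, and C4 and C5 are the neighbours of C8.

Which bonds break? C11-C10 and C8-O9 break, the two bonds that tie the lactone unit to the bridgeheads. No bond forms between atoms that stand apart in the reactant.

What do the products hold? C10 and O9 leave as carbon dioxide, in which O9-C10 rises to a double bond. The other product is a benzaldehyde: C2, C4, C8, C5, C3 and C11, in that order, make up its benzene ring, with C5 para to C2. C11-C2, C11-C3, C8-C4 and C8-C5 gain double-bond character.

A solvent model enters by single points alone, on the geometries optimised in the gas phase; as its zero a barrier has the reactant at its lowest located minimum; the level is B3LYP-D3(BJ)/def2-SVP throughout, and the kind of energy is electronic.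

This step's barrier stands at 17.9 kcal/mol in the gas phase and at 17.8 kcal/mol in a conductor-like polarizable continuum model of acetonitrile; that makes a shift of -0.1 kcal/mol.

Among the steps counted for the class, 367 in all, a median shift of -1.0 kcal/mol is found, and a span of -1.8 kcal/mol to -0.2 kcal/mol for eight of ten; this step is one of the counted; it lies above that span.

Should a further step of the class come up, the class's rule gives that step's barrier in the conductor-like model of acetonitrile as the one in the gas phase less 1.0 kcal/mol, in most cases within 0.8 kcal/mol (so far does the span reach from its median); that margin is on the change of medium alone; at 0.8 kcal/mol the margin is over half of the median's 1.0 kcal/mol: the rule says which way the barrier shifts rather than how far.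

On the present step 17.9 kcal/mol less 1.0 kcal/mol comes out at 16.9 kcal/mol; the calculation in the conductor-like model of acetonitrile gives 17.8 kcal/mol; the two lie 0.9 kcal/mol apart, outside the margin; with nothing taken off the gap would be 0.1 kcal/mol: on this step the rule does worse than leaving the barrier as it is.

How often such an estimate holds was counted on some computed cases of the class; for further cases it may hold less often.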